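Which atoms of these two molecules join, and what does each side of the step look like?

Look at what sits on the reacting atoms in `COC(=O)[c:4]1[n:7][n:6][cH:10][n:1][n:2]1.C[Si](C)(C)[C:9]#[CH:8]>>COC(=O)[C@@:4]12[N:7]=[N:6][C@@H:10]([N:1]=[N:2]1)[CH:8]=[C:9]2[Si](C)(C)C`: C4 carries a methyl ester group, C9 carries a trimethylsilyl group, and C10 and C8 each carry one hydrogen.

The step drawn here, read from left to right, is a Diels-Alder reaction of an azine with an alkyne.

On the left stand two separate molecules. One is a tetrazine, a six-membered ring that runs C4, N7, N6, C10, N1, N2 and back to C4, with four nitrogens and two carbons, and the two ring carbons stand opposite each other. The other is trimethylsilylacetylene, in which a triple bond joins C9 and C8.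

On the right stands a single bicyclic molecule, with C4 and C10 as its bridgeheads and three bridges of two atoms each between them.

Two bonds form. The new bond C4-C9 joins the ester-bearing carbon to the silicon-bearing carbon, and the new bond C10-C8 joins the two carbons that carry hydrogen. No bond breaks as drawn.

Inside the old ring, C4-N2, C4-N7, N1-C10 and N6-C10 each drop to a single bond, while N2-N1 and N7-N6 each rise to a double bond. C9-C8 drops from a triple to a double bond.

The two levels differ in how the energy is computed, not in the structures: the geometries are those of B3LYP-D3(BJ)/def2-SVP; electronic energies in the gas phase are used throughout; by reaction energy is meant the difference between the separate, relaxed molecules of the two sides.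

This step's reaction energy is -30.4 kcal/mol at B3LYP/def2-SVP and -42.1 kcal/mol at B3LYP-D3(BJ)/def2-SVP: the reaction energy shifts by -11.7 kcal/mol.

Over 182 counted steps of this class, the median shift is -8.8 kcal/mol, with eight of ten between -11.0 kcal/mol and -6.9 kcal/mol; this step is among those counted and lies under that span.

As to a further step of the class, the estimate of the reaction energy at B3LYP-D3(BJ)/def2-SVP is the value at B3LYP/def2-SVP less 8.8 kcal/mol, with a margin of 2.2 kcal/mol, that span's farthest reach from its median; what the margin covers is the shift's spread among the counted steps, not the error of either level.

Applied to this step, the rule turns -30.4 kcal/mol into -39.2 kcal/mol (less 8.8 kcal/mol); the value computed at B3LYP-D3(BJ)/def2-SVP is -42.1 kcal/mol; the difference, 2.9 kcal/mol, is outside the margin; the rule aside, 11.7 kcal/mol separates the value at B3LYP/def2-SVP from the value at B3LYP-D3(BJ)/def2-SVP.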